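What has to be made and what has to be broken when these two molecules react: `COC(=O)[c:9]1c(=O)o[cH:6][cH:5][cH:4]1.COC(=O)O[CH:1]=[CH2:8]>>COC(=O)O[C@H:1]1[C@H:6]2OC(=O)[C@:9](C(=O)OC)([CH:4]=[CH:5]2)[CH2:8]1`?

As drawn, from left to right, this step is a Diels-Alder reaction of a 2-pyrone with an alkene.

Two new bonds have to be made: C9-C8 forms and C6-C1 forms. Nothing has to be broken outright, and the remaining changes are changes of bond order. C9-C4 drops to a single bond, C5-C6 drops to a single bond, and C8-C1 drops to a single bond, while C4-C5 rises to a double bond.

Now look at each molecule. The pyrone is a six-membered ring of five carbons and one oxygen; going round it, you pass C9, the lactone carbonyl carbon, the ring oxygen, C6, C5 and C4. Written with localised double bonds, it has C9-C4 and C5-C6 as its two carbon-carbon double bonds, joined through the single bond C4-C5. These four carbons are the diene, and its two ends are C9 and C6. C9 bears a methyl ester group and is bonded to the lactone carbonyl carbon, so it carries no hydrogen. C6 bears one hydrogen and the ring oxygen. C4 and C5 each bear one hydrogen.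

The alkene is the small partner. C1 bears one hydrogen and the oxygen of a methyl carbonate group, and C8 is a methylene end. As drawn, C8 joins the ester-bearing C9, and C1 joins C6, the carbon next to the ring oxygen. Neither the ester group nor the carbonate group changes its bonds in the drawing.

What is new in the product is a six-membered carbon ring through C1, C8, C9, C4, C5 and C6, bridged between C9 and C6 by the lactone unit, so the skeleton is bicyclic. C9 is now a quaternary carbon, and C8 is a ring methylene.

Counted from the separated molecules; in this class two molecules meet at the saddle point; all at B3LYP-D3(BJ)/def2-SVP, geometries and harmonic frequencies too, as ideal gases at 298.15 K and 1 atm each. Added here are the changes in zero-point energy and thermal enthalpy and the entropy term, which is minus the temperature times the change in entropy. In electronic energy 16.9 kcal/mol, in free energy 33.2 kcal/mol: this reaction's correction comes to +16.3 kcal/mol. By itself the entropy term is +15.7 kcal/mol: two molecules that moved freely are one unit at the saddle point, and that motion is now vibration. Over 34 counted reactions of the class: a median of +15.5 kcal/mol, +14.8 kcal/mol to +16.1 kcal/mol for four in five; here it lies over that range. Among these reactions a correction of +15.5 kcal/mol brought the electronic barrier to the one in free energy, within a margin of 0.7 kcal/mol, in at least four cases in five. For this reaction the sum is 32.4 kcal/mol, the computed barrier 33.2 kcal/mol: a gap of 0.8 kcal/mol, outside the margin.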